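Question: for the addition of `CC[C:4]#[N+:3][O-:7]` to `CO[C:1]1=[CH:2]CCC1=O`, which bonds change, and what does the barrier come to at each level applied to the optimised structures?

Answer. Two bonds have to be made: C4-C1 forms and O7-C2 forms. None is broken outright. The drawn structures show that C4-N3 drops from a triple to a double bond and that C1-C2 drops to a single bond. With labels the step is `CC[C:4]#[N+:3][O-:7].CO[C:1]1=[CH:2]CCC1=O>>CC[C:4]1=[N:3][O:7][C@H:2]2CCC(=O)[C@@:1]12OC`. In the first reactant, C4 carries the ethyl group and is joined to N3, which bears the formal positive charge; O7 on N3 bears the negative one. In the second reactant, C1 carries the methoxy group and stands next to the ketone carbon of a five-membered carbocycle, while C2 carries one hydrogen. The product `CC[C:4]1=[N:3][O:7][C@H:2]2CCC(=O)[C@@:1]12OC` holds two fused rings that share the C1-C2 bond. At the saddle point the reacting atoms C4, N3, O7, C2 and C1 form a ring of five atoms.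

How high is the barrier, and what is the energy of reaction? A convention comes before any energy: what follows is electronic energy at B3LYP-D3(BJ)/def2-SVP in the gas phase wherever nothing else is named, with each barrier counted from the separated molecules. On its own geometries this level yields a barrier in electronic energy above the separated molecules at B3LYP-D3(BJ)/def2-SVP in the gas phase that comes to 8.2 kcal/mol. The product side shows a reaction energy in electronic energy between the separate, relaxed molecules of the two sides at B3LYP-D3(BJ)/def2-SVP in the gas phase that comes to -34.6 kcal/mol.

What do the remaining levels return as single points on those same optimised structures? The list begins with the level whose name stands closest to that of the geometries, which has a barrier in electronic energy above the separated molecules at B3LYP/6-31G(d)//B3LYP-D3(BJ)/def2-SVP in the gas phase that comes to 17.7 kcal/mol. As a shift, set against B3LYP-D3(BJ)/def2-SVP, B3LYP/6-31G(d)//B3LYP-D3(BJ)/def2-SVP raises the barrier, counted from the separated molecules, by 9.5 kcal/mol, both in electronic energy in the gas phase. Its reaction energy appears as a reaction energy in electronic energy between the separate, relaxed molecules of the two sides at B3LYP/6-31G(d)//B3LYP-D3(BJ)/def2-SVP in the gas phase that comes to -28.5 kcal/mol.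

Next in the list is a barrier in electronic energy above the separated molecules at PBE0-D3(BJ)/def2-TZVP//B3LYP-D3(BJ)/def2-SVP in the gas phase that comes to 12.6 kcal/mol. Here set against B3LYP-D3(BJ)/def2-SVP, PBE0-D3(BJ)/def2-TZVP//B3LYP-D3(BJ)/def2-SVP raises the barrier, counted from the separated molecules, by 4.4 kcal/mol, both in electronic energy in the gas phase. For the whole step the calculation finds a reaction energy in electronic energy between the separate, relaxed molecules of the two sides at PBE0-D3(BJ)/def2-TZVP//B3LYP-D3(BJ)/def2-SVP in the gas phase that comes to -35.6 kcal/mol.

The last two levels share one name and differ in basis set. With the basis set of the geometries comes a barrier in electronic energy above the separated molecules at ωB97X-D/def2-SVP//B3LYP-D3(BJ)/def2-SVP in the gas phase that comes to 12.3 kcal/mol. For this one, set against B3LYP-D3(BJ)/def2-SVP, ωB97X-D/def2-SVP//B3LYP-D3(BJ)/def2-SVP raises the barrier, counted from the separated molecules, by 4.0 kcal/mol, both in electronic energy in the gas phase. Beside it stands a reaction energy in electronic energy between the separate, relaxed molecules of the two sides at ωB97X-D/def2-SVP//B3LYP-D3(BJ)/def2-SVP in the gas phase that comes to -40.5 kcal/mol. The other basis set has a barrier in electronic energy above the separated molecules at ωB97X-D/def2-TZVP//B3LYP-D3(BJ)/def2-SVP in the gas phase that comes to 16.9 kcal/mol. In this case set against B3LYP-D3(BJ)/def2-SVP, ωB97X-D/def2-TZVP//B3LYP-D3(BJ)/def2-SVP raises the barrier, counted from the separated molecules, by 8.7 kcal/mol, both in electronic energy in the gas phase. The step closes with a reaction energy in electronic energy between the separate, relaxed molecules of the two sides at ωB97X-D/def2-TZVP//B3LYP-D3(BJ)/def2-SVP in the gas phase that comes to -35.0 kcal/mol.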